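A: Seeing `C/[C:9](N)=[C:2](N)\[C:5](N)=[CH:4]/C>>C[C:9]1(N)[C:2](N)=[C:5](N)[CH:4]1C`, the forecaster thought of a four-electron electrocyclic ring closure of an open diene.

B: What is on that chain?

A: C9 carries a methyl and an amino group, C2 and C5 one amino group each, and C4 a methyl and a hydrogen. The drawn product holds a four-membered ring. C9-C4 is the new bond, C2-C5 rises to a double bond, and C2-C9 and C5-C4 each drop to a single bond.

B: Which way would the energy go on closing that ring?

A: The forecaster reasoned that the closure would give up conjugation and turn C9 and C4 from planar to tetrahedral centres. It argued that the groups on C9 and C4 should press on each other as neighbours on a small ring. It concluded that the closure should be uphill.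

B: And the look of the transition state?

A: The forecaster argued that an uphill step of this kind would have a late transition state. It pictured the new bond as well on its way and the terminal carbons as substantially pyramidalized.

B: How did it reach a height for the barrier?

A: The forecaster reasoned from the parent closure of an unsubstituted diene. It thought the donor groups on the terminal and internal carbons should soften the transition state. It concluded that the barrier should sit somewhat beneath the parent's.

B: And the forming bond?

A: It reasoned that the methyl groups on both termini should stretch C9-C4 slightly.

B: Then to the calculation. What frame do the energies stand in?

A: As a convention, barriers are counted from the minimum at the reactant end of the path; unless something else is named they are given in electronic energy, in the gas phase, at M06-2X/def2-TZVP//B3LYP-D3(BJ)/def2-SVP. The path runs in one stage.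

B: How high is the climb?

A: Keeping the structures of the saddle point and of the minima on both sides as B3LYP-D3(BJ)/def2-SVP gave them, the barrier in electronic energy above the minimum at the reactant end of the path in the gas phase is 35.3 kcal/mol at B3LYP-D3(BJ)/def2-SVP, 37.1 kcal/mol at ωB97M-V/def2-TZVP and 38.8 kcal/mol at M06-2X/def2-TZVP. The blind forecast of 37.0 kcal/mol for the barrier in electronic energy above the minimum at the reactant end of the path at M06-2X/def2-TZVP//B3LYP-D3(BJ)/def2-SVP in the gas phase came out 1.8 kcal/mol too low, which counts as a hit.

B: How do the two ends of the path compare?

A: The closure comes with an 11.2 kcal/mol reaction energy in electronic energy between the minima at the two ends of the path at M06-2X/def2-TZVP//B3LYP-D3(BJ)/def2-SVP in the gas phase.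

B: What about the two carbons that join?

A: The computed geometries hold a C9-C4 distance of 1.60 Å at the product end of the path and a C9-C4 distance of 2.22 Å at the transition state. The forecast of 2.15 Å for C9-C4 came out 0.07 Å too short, which counts as a hit.

B: What else can be read at those two carbons?

A: In the bonding analysis, bond orders are Wiberg bond orders in the IAO basis and charges are IAO charges, at B3LYP-D3(BJ)/def2-SVP. The charges set C9 with a charge of 0.10 e at the reactant end of the path beside C9 with a charge of 0.15 e at the transition state. In the same way stand C4 with a charge of -0.22 e at the reactant end of the path and C4 with a charge of -0.23 e at the transition state.

B: And the bonds themselves at the saddle point?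

A: The new link carries a C9-C4 bond order of 0.45. Along the old chain stand a C2-C9 bond order of 1.16, a C2-C5 bond order of 1.47 and a C5-C4 bond order of 1.23. C9-C4 stands at 46% of its change in bond order.

B: What kind of transition state is that?

A: The blind forecast that the transition state would be late does not hold: this is a central transition state.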